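`CC[N+:9](=[CH2:2])[O-:5].Fc1ccccc1[C:7]#[CH:4]>>CC[N:9]1[CH2:2][CH:4]=[C:7](c2ccccc2F)[O:5]1`

`CC[N+:9](=[CH2:2])[O-:5].FC(F)[C:7]#[CH:4]>>CC[N:9]1[CH2:2][CH:4]=[C:7](C(F)F)[O:5]1`

As drawn, from left to right, either reaction is a 1,3-dipolar cycloaddition of a nitrone to an alkyne.

In both the 2-fluorophenyl member and the difluoromethyl member the nitrone is the same molecule: N9 carries an ethyl group and a formal positive charge, is double-bonded to the methylene carbon C2 and singly bonded to O5, which carries the formal negative charge. In both, the alkyne has a terminal carbon C4 that bears one hydrogen and is triple-bonded to C7. The same two bonds form in each reaction, C2-C4 and O5-C7, and no bond breaks as drawn. C2-N9 drops to a single bond, and C4-C7, a triple bond in the alkyne, is drawn as a double bond in the product. The one group that is changed stands on C7, an atom that gains a bond: the 2-fluorophenyl member has there a benzene ring with a fluorine on the ring carbon next to the point of attachment, the difluoromethyl member a single carbon bearing two fluorines and one hydrogen. Each product is a neutral five-membered ring of N9, C2, C4, C7 and O5, with the ethyl group on N9 and the changed group on C7, which stands between O5 and C4.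

The numbers compared are barriers at B3LYP-D3(BJ)/def2-SVP in the gas phase; which barrier is the lower is said only for gaps over 1.0 kcal/mol; for either member a barrier is the height above the separated molecules; the geometries come from B3LYP-D3(BJ)/def2-SVP for both kinds of energy, the harmonic frequencies from the same level; the zero-point-corrected energy is the electronic energy plus the zero-point energy of the harmonic vibrations.

For the 2-fluorophenyl member the barrier in electronic energy is 6.1 kcal/mol, for the difluoromethyl member it is 3.1 kcal/mol; the difluoromethyl member's is the lower by 3.0 kcal/mol.

The barriers in the zero-point-corrected energy are 7.0 kcal/mol for the 2-fluorophenyl member and 4.3 kcal/mol for the difluoromethyl member: the difluoromethyl member has the lower barrier, by 2.7 kcal/mol.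

From electronic energy to the zero-point-corrected energy the 2-fluorophenyl member's barrier moves by +0.9 kcal/mol and the difluoromethyl member's by +1.2 kcal/mol; with its sign, as the difluoromethyl member's barrier less the 2-fluorophenyl member's, the gap reads -3.0 kcal/mol and then -2.7 kcal/mol: a move of 0.3 kcal/mol.

Taking the counted pairs of the class together, 266 pairs of 274 reactions, the sizes of the moves have these medians: 1.2 kcal/mol for a barrier, 0.1 kcal/mol for a gap; for eight of ten gaps the move is 0.3 kcal/mol or less; counted over the 183 pairs whose gap is called in electronic energy: the same order in the zero-point-corrected energy in 178, the other order in none, too close to call in 5; this pair is among those counted.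

Should a further pair of this class come up, the gap in the zero-point-corrected energy is estimated as the gap in electronic energy, plus or minus 0.3 kcal/mol in eight cases of ten; a single barrier is another matter: its median move, 1.2 kcal/mol, is at least twice the gap's, 0.1 kcal/mol; how true the harmonic treatment is lies outside these numbers.

This pair's gap moves by 0.3 kcal/mol, within the allowance of 0.3 kcal/mol; the order of the two holds, with the difluoromethyl member the lower in electronic energy as in the zero-point-corrected energy.

How often such an estimate holds was counted on some computed cases of the class; for further cases it may hold less often.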